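`CC(=O)[CH:6]=[N+:5]=[N-:8].C[C:9](C1CCC1)=[CH2:4]`

The question is how high the barrier of this step stands, and how that height depends on the kind of energy and on the point from which it is counted. The acetyl group sits on the diazo carbon C6, which is joined through N5 to the terminal nitrogen N8. In the alkene, C4 is an unsubstituted methylene end, while C9 carries a methyl group and a cyclobutyl ring. The step as drawn is `CC(=O)[CH:6]=[N+:5]=[N-:8].C[C:9](C1CCC1)=[CH2:4]>>CC(=O)[C@@H:6]1[N:5]=[N:8][C@:9](C)(C2CCC2)[CH2:4]1`. As drawn, from left to right, this step is a 1,3-dipolar cycloaddition of a diazo compound to an alkene. Two bonds form, C6-C4 and N8-C9, and they close a ring of C6, N5, N8, C9 and C4. C4-C9 drops to a single bond, and C6-N5 drops to a single bond. In the transition state, the acetyl carbonyl group is s-cis to the reacting C6-N5 double bond.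

The forecaster reasoned that the methyl and cyclobutyl groups on C9 would raise the barrier somewhat. It judged the alkene to be only weakly activated. The forecaster reasoned that two pi bonds would give way to two sigma bonds, and it expected the step to release energy.

Unless something else is named, barriers are counted from the separated molecules and given in electronic energy, in the gas phase, at ωB97M-V/def2-TZVP//B3LYP-D3(BJ)/def2-SVP. The bare electronic energy gives a barrier of 21.1 kcal/mol in electronic energy above the separated molecules at ωB97M-V/def2-TZVP//B3LYP-D3(BJ)/def2-SVP in the gas phase. As for the height of this barrier, the blind forecast of 17.0 kcal/mol for the barrier in electronic energy above the separated molecules at ωB97M-V/def2-TZVP//B3LYP-D3(BJ)/def2-SVP in the gas phase turned out 4.1 kcal/mol too low.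

Zero-point energy comes first on the way through the kinds of energy, with a barrier of 22.4 kcal/mol in electronic energy with zero-point energy above the separated molecules at ωB97M-V/def2-TZVP//B3LYP-D3(BJ)/def2-SVP in the gas phase. Enthalpy comes next, with a barrier of 21.8 kcal/mol in enthalpy above the separated molecules at ωB97M-V/def2-TZVP//B3LYP-D3(BJ)/def2-SVP in the gas phase. The harmonic free energy then appears as a barrier of 35.6 kcal/mol in free energy (harmonic, 1 atm) above the separated molecules at ωB97M-V/def2-TZVP//B3LYP-D3(BJ)/def2-SVP in the gas phase. With low modes after Grimme the calculation reaches a barrier of 36.1 kcal/mol in free energy (low modes after Grimme, 1 atm) above the separated molecules at ωB97M-V/def2-TZVP//B3LYP-D3(BJ)/def2-SVP in the gas phase.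

The standard state is the last choice. A standard state names the reference to which a free energy refers, and a molar standard state refers each dissolved molecule to a fixed concentration instead of a fixed pressure. The harmonic treatment on that reference yields a barrier of 33.7 kcal/mol in free energy (harmonic, 1 M) above the separated molecules at ωB97M-V/def2-TZVP//B3LYP-D3(BJ)/def2-SVP in the gas phase. The treatment after Grimme on the same reference yields a barrier of 34.2 kcal/mol in free energy (low modes after Grimme, 1 M) above the separated molecules at ωB97M-V/def2-TZVP//B3LYP-D3(BJ)/def2-SVP in the gas phase.

The count can also start from the complex of the two partners, the minimum at the reactant end of the path. From that complex the calculation has a barrier of 26.1 kcal/mol in electronic energy above the complex of the two partners at ωB97M-V/def2-TZVP//B3LYP-D3(BJ)/def2-SVP in the gas phase. Free energy from the same start gives a barrier of 28.3 kcal/mol in free energy (low modes after Grimme, 1 atm) above the complex of the two partners at ωB97M-V/def2-TZVP//B3LYP-D3(BJ)/def2-SVP in the gas phase.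

The step leads to the ring product. The path ends with a reaction energy of -28.4 kcal/mol in electronic energy between the minima at the two ends of the path at ωB97M-V/def2-TZVP//B3LYP-D3(BJ)/def2-SVP in the gas phase. The two sides show a reaction energy of -33.5 kcal/mol in electronic energy between the separate, relaxed molecules of the two sides at ωB97M-V/def2-TZVP//B3LYP-D3(BJ)/def2-SVP in the gas phase. The blind forecast of -31.0 kcal/mol for the reaction energy in electronic energy between the separate, relaxed molecules of the two sides at ωB97M-V/def2-TZVP//B3LYP-D3(BJ)/def2-SVP in the gas phase turned out 2.5 kcal/mol too high.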